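Notes to self, starting from the drawing: `Fc1cc(F)cc([C@H:6]([CH:4]=[CH2:2])[O:3][C:9](C(Cl)(Cl)Cl)=[NH:7])c1>>Fc1cc(F)cc(/[CH:6]=[CH:4]/[CH2:2][NH:7][C:9](C(Cl)(Cl)Cl)=[O:3])c1`. C6 carries the difluorophenyl ring, one hydrogen, O3 and the alkene carbon C4. C2 is the terminal methylene end of that alkene, with two hydrogens. C9 carries the trichloromethyl group, O3 and N7, and N7 has its one hydrogen. The two fluorines on the ring both stand meta to the ring carbon joined to C6. The step drawn here, read from left to right, is a [3,3]-sigmatropic rearrangement of an allylic imidate to an amide (the Overman type). In the drawing N7-C2 forms and O3-C6 breaks. C9-O3 rises to a double bond and N7-C9 drops to a single bond. C6-C4 rises to a double bond and C4-C2 drops to a single bond.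

The forecaster reasoned that positive character would develop on the benzylic C6 as O3-C6 stretched, and that the ring would stabilize it. The forecaster concluded that O3-C6 would change before N7-C2. The forecaster judged that turning an imidate into an amide would be strongly exothermic, and that conjugation of the new double bond with the ring would add to this. The forecaster inferred that so exothermic a step should have an early transition state. The forecaster assumed that a pericyclic shift would run in one stage, with no intermediate. The forecaster guessed a barrier height too, for a thermal shift of a secondary allylic imidate.

Now the path. For the energies: barriers are counted from the minimum at the reactant end of the path; unless something else is named they are given in electronic energy, in the gas phase, at B3LYP-D3(BJ)/def2-SVP. The transition state computed for this step is a chair. The bond orders are of Wiberg's kind, in the IAO basis. Two labels to watch from here on are N7-C2 and O3-C6. Look at this pair on the climb: at 1% of the stretch of the path in which the bonds change the electronic energy at B3LYP-D3(BJ)/def2-SVP in the gas phase is 15.9 kcal/mol above the minimum at the reactant end of the path, with N7-C2 at 2.73 Å (bond order 0.02), O3-C6 at 1.51 Å (0.82).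

Where does the transition state lie? The transition state lies at 40% of the stretch of the path in which the bonds change. And what do N7-C2 and O3-C6 look like there? At 40% of the stretch of the path in which the bonds change the electronic energy at B3LYP-D3(BJ)/def2-SVP in the gas phase is 26.5 kcal/mol above the minimum at the reactant end of the path, with N7-C2 at 2.37 Å (bond order 0.21), O3-C6 at 2.00 Å (0.35). The blind forecast that the transition state would be early does not hold: the two forming and breaking bonds have made 41% of their change in bond order at the transition state, on average: by that measure (under 40% early, over 60% late) it is central; where it lies on the way, in per cent of the stretch, is another measure.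

How high is the climb? The calculation offers a barrier in electronic energy above the minimum at the reactant end of the path at ωB97M-V/def2-TZVP//B3LYP-D3(BJ)/def2-SVP in the gas phase that comes to 33.6 kcal/mol. Beside it stands a barrier in electronic energy above the minimum at the reactant end of the path at B3LYP-D3(BJ)/def2-SVP in the gas phase that comes to 26.5 kcal/mol. The blind forecast of 27.0 kcal/mol for the barrier in electronic energy above the minimum at the reactant end of the path at B3LYP-D3(BJ)/def2-SVP in the gas phase lies 0.5 kcal/mol over the calculated value and counts as a hit.

Do O3-C6 and N7-C2 change together or one after the other? The blind forecast that O3-C6 would change before N7-C2 along the path holds: along the path O3-C6 changes before N7-C2. O3-C6 reaches half of its change at 33% of the stretch of the path in which the bonds change, and N7-C2 reaches half of its change at 62% of that stretch. On the shape of the bond changes, the blind forecast that the path would run in one stage holds: along the path the bonds change in one stage.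

Now N7-C2 and O3-C6 once more: at 77% of the stretch of the path in which the bonds change the electronic energy at B3LYP-D3(BJ)/def2-SVP in the gas phase is 13.7 kcal/mol above the minimum at the reactant end of the path, with N7-C2 at 1.84 Å (bond order 0.70), O3-C6 at 2.32 Å (0.07). The point at 77% of that stretch is not the path's end: its energy stands 37.2 kcal/mol above the minimum at the product end of the path. The calculation gives a reaction energy in electronic energy between the minima at the two ends of the path at B3LYP-D3(BJ)/def2-SVP in the gas phase that comes to -23.5 kcal/mol.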